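In the bicyclic lactone on the left of `COC(=O)[C:8]1=[CH:1][C@H:3]2[C:7](=O)[O:11][C@@H:6]1[C:2](c1ccco1)=[CH:5]2>>COC(=O)[c:8]1[cH:1][cH:3][cH:5][c:2](-c2ccco2)[cH:6]1.O=[C:7]=[O:11]`, the methyl ester group stands on C8 and the furan ring on C2, and both of these carbons are bonded directly to the bridgehead C6, which also carries the bridge oxygen O11. The other bridgehead, C3, carries the carbonyl carbon C7 and is bonded to C1 and C5, each of which bears one hydrogen. C1 is double-bonded to C8, and C5 to C2. Both substituents therefore lie on the C6 side of the carbon ring, and the C3 side has hydrogens alone. The carbon ring of the left-hand structure has six members and two double bonds. On the right stand carbon dioxide and a benzene ring carrying the ester group and the furan ring. Two bonds must break, C3-C7 and C6-O11, and O11-C7 rises to a double bond.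

The step drawn here, read from left to right, is a retro-Diels-Alder loss of carbon dioxide from the bicyclic adduct of a 2-pyrone and an alkyne.

How high is the saddle point between these two ends? How far apart do the numbers for this one saddle point lie when the kind of energy changes, and when the level changes? Where does the step end?

Barriers are counted from the reactant at its lowest located minimum; unless something else is named they are given in electronic energy, in the gas phase, at ωB97M-V/def2-TZVP//B3LYP-D3(BJ)/def2-SVP. For this step the calculation arrives at a barrier in electronic energy above the reactant at its lowest located minimum at ωB97M-V/def2-TZVP//B3LYP-D3(BJ)/def2-SVP in the gas phase that comes to 20.3 kcal/mol.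

The kinds of energy can now be taken in turn. With zero-point energy included, the step has a barrier in electronic energy with zero-point energy above the reactant at its lowest located minimum at ωB97M-V/def2-TZVP//B3LYP-D3(BJ)/def2-SVP in the gas phase that comes to 18.4 kcal/mol. For comparison, going from electronic energy to electronic energy with zero-point energy at B3LYP-D3(BJ)/def2-SVP in the gas phase lowers the barrier, counted from the reactant at its lowest located minimum, by 1.9 kcal/mol. The enthalpy counterpart is a barrier in enthalpy above the reactant at its lowest located minimum at ωB97M-V/def2-TZVP//B3LYP-D3(BJ)/def2-SVP in the gas phase that comes to 18.6 kcal/mol. Alongside this, going from electronic energy to enthalpy at B3LYP-D3(BJ)/def2-SVP in the gas phase lowers the barrier, counted from the reactant at its lowest located minimum, by 1.7 kcal/mol.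

The free energy of activation is the difference in Gibbs free energy between the saddle point and the reactant, the quantity that enters the rate constant of transition-state theory. Here the calculation yields a barrier in free energy (harmonic, 1 atm) above the reactant at its lowest located minimum at ωB97M-V/def2-TZVP//B3LYP-D3(BJ)/def2-SVP in the gas phase that comes to 18.2 kcal/mol. Beside that value, going from electronic energy to free energy (harmonic, 1 atm) at B3LYP-D3(BJ)/def2-SVP in the gas phase lowers the barrier, counted from the reactant at its lowest located minimum, by 2.1 kcal/mol. The treatment of low modes gives a barrier in free energy (low modes after Grimme, 1 atm) above the reactant at its lowest located minimum at ωB97M-V/def2-TZVP//B3LYP-D3(BJ)/def2-SVP in the gas phase that comes to 18.2 kcal/mol. A change of standard state gives a barrier in free energy (harmonic, 1 M) above the reactant at its lowest located minimum at ωB97M-V/def2-TZVP//B3LYP-D3(BJ)/def2-SVP in the gas phase that comes to 18.2 kcal/mol, and both changes at once give a barrier in free energy (low modes after Grimme, 1 M) above the reactant at its lowest located minimum at ωB97M-V/def2-TZVP//B3LYP-D3(BJ)/def2-SVP in the gas phase that comes to 18.2 kcal/mol.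

The geometries can also stay while the level changes. With the saddle point and the minima on both sides kept as optimised at B3LYP-D3(BJ)/def2-SVP, the barrier in electronic energy above the reactant at its lowest located minimum in the gas phase comes to 15.8 kcal/mol at B3LYP-D3(BJ)/def2-SVP, 15.3 kcal/mol at B3LYP/6-31G(d), 21.4 kcal/mol at M06-2X/6-31G(d), 20.9 kcal/mol at ωB97X-D/def2-SVP and 20.3 kcal/mol at ωB97M-V/def2-TZVP. Taking the geometry's own level as reference, in electronic energy in the gas phase, the change from B3LYP-D3(BJ)/def2-SVP to B3LYP/6-31G(d)//B3LYP-D3(BJ)/def2-SVP moves the barrier, counted from the reactant at its lowest located minimum, by 0.5 kcal/mol, which counts as about the same. Next in that comparison, in electronic energy in the gas phase, the change from B3LYP-D3(BJ)/def2-SVP to M06-2X/6-31G(d)//B3LYP-D3(BJ)/def2-SVP raises the barrier, counted from the reactant at its lowest located minimum, by 5.6 kcal/mol. Last, in electronic energy in the gas phase, the change from B3LYP-D3(BJ)/def2-SVP to ωB97X-D/def2-SVP//B3LYP-D3(BJ)/def2-SVP raises the barrier, counted from the reactant at its lowest located minimum, by 5.1 kcal/mol.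

The reaction has a reaction energy in electronic energy between the minima at the two ends of the path at B3LYP-D3(BJ)/def2-SVP in the gas phase that comes to -50.0 kcal/mol. The step has a reaction energy in electronic energy between the minima at the two ends of the path at ωB97M-V/def2-TZVP//B3LYP-D3(BJ)/def2-SVP in the gas phase that comes to -45.3 kcal/mol.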